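`COC[CH2:9][OH:8].C1CC([N:7]=[CH2:4])C1`

Start with what sits on the reacting atoms. On one side is a small alcohol: C9 carries the hydroxyl oxygen O8, the hydrogen H9 and a methoxymethyl group. On the other side is an imine: N7 carries a cyclobutyl group, and C4 is a bare methylene end. The scheme as drawn is `COC[CH2:9][OH:8].C1CC([N:7]=[CH2:4])C1>>COC[CH:9]=[O:8].C1CC([NH:7][CH3:4])C1`. As drawn, from left to right, this step is an uncatalysed transfer of two hydrogens from an alcohol to an imine.

Reading the two sides against each other, H9 goes from C9 to C4 and H8 goes from O8 to N7, so two bonds form, H9-C4 and H8-N7, and two break, H9-C9 and O8-H8. C9-O8 rises to a double bond and C4-N7 drops to a single bond. The alcohol becomes an aldehyde and the imine becomes a secondary amine.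

The forecaster reasoned that both hydrogens would move within one cyclic arrangement through one transition state. It reasoned that H8 would travel as a proton toward the lone pair on N7. H9 would travel as a hydride toward C4, which would need the heavy atoms to come close. The forecaster reasoned that no metal or base would be there to help and that the hydride move would be the costly part. The transition state should stand midway overall, with the proton move ahead of the hydride move. The forecaster expected O8-H8 to change before H9-C9. It pictured a path in two stages through the single saddle point, proton first and hydride second.

Now the calculation. Unless something else is named, an energy here is an electronic energy at B3LYP-D3(BJ)/def2-SVP in the gas phase and a barrier is counted from the complex of the two partners. By bond order is meant the Wiberg bond order in the IAO basis. Look at H9 and H8. 4% of the way along the stretch of the path in which the bonds change, the electronic energy at B3LYP-D3(BJ)/def2-SVP in the gas phase lies 12.6 kcal/mol above the complex of the two partners; H9-C4 measures 1.91 Å (bond order 0.05), H8-N7 measures 1.64 Å (0.16), H9-C9 measures 1.10 Å (0.88), O8-H8 measures 0.99 Å (0.72).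

Where does the transition state lie? The transition state lies at 48% of the stretch of the path in which the bonds change.

How high is the climb? The calculation gives a barrier of 36.5 kcal/mol above the complex of the two partners, in electronic energy at ωB97M-V/def2-TZVP//B3LYP-D3(BJ)/def2-SVP in the gas phase. Beside it stands a barrier of 29.3 kcal/mol above the complex of the two partners, in electronic energy at B3LYP-D3(BJ)/def2-SVP in the gas phase. The blind forecast of 32.0 kcal/mol for the barrier in electronic energy above the complex of the two partners at B3LYP-D3(BJ)/def2-SVP in the gas phase lies 2.7 kcal/mol over the calculated value.

How far have the bonds gone at the top? The blind forecast that the transition state would be central holds: at the transition state the four forming and breaking bonds stand, on average, at 49% of their change in bond order; under 40% counts as early and over 60% as late, so it is central; the per cent of the stretch measures something else, the place on the way.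

Do the bonds change in one sweep or in separate phases? The blind forecast that the path would run in two stages does not hold: the path runs in one stage.

Now the two bonds that break. Bond by bond, at the transition state, O8-H8 is further along than H9-C9. For these two, O8-H8 is half changed at 42% of the stretch of the path in which the bonds change, and H9-C9 is half changed at 55% of that stretch. The blind forecast that O8-H8 would change before H9-C9 along the path has the numbers leaning in its favour: they put O8-H8 ahead, though not by enough on every measure for a firm call.

The bonds to read next are H9-C4 and H8-N7. 99% of the way along the stretch of the path in which the bonds change, the electronic energy at B3LYP-D3(BJ)/def2-SVP in the gas phase lies 5.9 kcal/mol above the complex of the two partners; H9-C4 measures 1.12 Å (bond order 0.88), H8-N7 measures 1.02 Å (0.86), H9-C9 measures 1.94 Å (0.05), O8-H8 measures 1.84 Å (0.05). The path goes on beyond the point at 99% of that stretch: the energy there is still 7.4 kcal/mol above the minimum at the product end of the path. Then comes a reaction energy that comes to -1.5 kcal/mol between the minima at the two ends of the path, in electronic energy at B3LYP-D3(BJ)/def2-SVP in the gas phase.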